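`Br[C:6]#[N+:5][O-:7].COC(=O)[C:1](C(F)(F)F)=[O:2]>>COC(=O)[C@:1]1(C(F)(F)F)[O:7][N:5]=[C:6](Br)[O:2]1`

`Cl[C:6]#[N+:5][O-:7].COC(=O)[C:1](C(F)(F)F)=[O:2]>>COC(=O)[C@:1]1(C(F)(F)F)[O:7][N:5]=[C:6](Cl)[O:2]1`

One class holds both reactions shown: taken from left to right as drawn, either one is a 1,3-dipolar cycloaddition of a nitrile oxide to a carbonyl group.

The single change between the two structures is the group on C6: a bromine atom in the bromo member, a chlorine atom in the chloro member. On the left-hand side of each reaction stand two separate molecules. One is the nitrile oxide, a chain of C6, N5 and O7 with a triple bond C6-N5, a positive formal charge on N5, a negative formal charge on O7 and the halogen on C6. The other is a carbonyl compound whose carbon C1 carries O2 by a double bond, along with a trifluoromethyl group and a methyl ester group. On the right-hand side of each reaction stands one molecule, with a five-membered ring made up of C1, O7, N5, C6 and O2. This side has two bonds that the left-hand side lacks: C6-O2 and O7-C1. C6-N5, triple on the left-hand side, is a double bond on the right-hand side, and O2-C1 drops to a single bond. The formal charges on N5 and O7 are gone. The halogen sits on C6 on both sides, directly on an atom whose bonds change; on the right-hand side, that atom is the ring carbon between N5 and O2.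

Structures are not part of the comparison: reactants and products are the gas-phase ones in both media; lower means further towards the negative; at 1.0 kcal/mol or less apart, two reaction energies are too close to call; both reaction energies are defined alike: the difference between the separate, relaxed molecules of the two sides, with the left-hand side subtracted; the level B3LYP-D3(BJ)/def2-SVP and electronic energy are common to the four reaction energies. In the gas phase the reaction energy of the bromo member is -38.6 kcal/mol and that of the chloro member -42.1 kcal/mol; the chloro member's reaction energy is the lower of the two, by 3.5 kcal/mol. In a conductor-like polarizable continuum model of acetonitrile, -35.3 kcal/mol is computed as the reaction energy of the bromo member, -38.7 kcal/mol as that of the chloro member; the chloro member's reaction energy is the lower of the two, by 3.4 kcal/mol. The difference, the chloro member's reaction energy less the bromo member's, is itself a reaction energy: that of a formal exchange, the chloro member's reaction run forwards and the bromo member's run backwards. Between the gas phase and the conductor-like model of acetonitrile the shifts in reaction energy are +3.3 kcal/mol for the bromo member, +3.4 kcal/mol for the chloro member; with its sign, the difference is -3.5 kcal/mol before and -3.4 kcal/mol after the change, 0.1 kcal/mol apart. For this class the count runs over 42 pairs, which draw on 42 reactions: 0.4 kcal/mol is the median size of a difference's change, 2.7 kcal/mol that of a reaction energy's shift; in eight pairs out of ten the change is 0.7 kcal/mol or less; 40 pairs can be ranked in the gas phase, and in the conductor-like model of acetonitrile the ranking is unchanged in 37, reversed in none and lost, as too close, in 3; this pair was itself counted. In the case of one more pair from this class, take the difference as it stands in the gas phase and use that value in the conductor-like model of acetonitrile: eight pairs out of ten stay within 0.7 kcal/mol; of the 40 ranked pairs the ranking survives in 37; the 0.4 kcal/mol of a difference compares with 2.7 kcal/mol for a reaction energy on its own: at least double; the accuracy of the continuum model is not what these counts test. For this pair the rule is off by 0.1 kcal/mol, a miss within the 0.7 kcal/mol that covers eight pairs in ten; and the chloro member keeps the lower reaction energy from the gas phase to the conductor-like model of acetonitrile.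

How often such an estimate holds was counted on some computed cases of the class; for further cases it may hold less often.

On the same geometries the more reliable ωB97M-V/def2-TZVP gives gas-phase reaction energies of -46.8 kcal/mol for the bromo member and -50.1 kcal/mol for the chloro member.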